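`C[C:7]#[N+:4][S-:6].CC[C:3]#[C:9]C(=O)OC`

The bonds to be made are C7-C3 and S6-C9, and you can read them straight off the reaction: `C[C:7]#[N+:4][S-:6].CC[C:3]#[C:9]C(=O)OC>>CC[c:3]1[c:7](C)[n:4][s:6][c:9]1C(=O)OC`. And the bonds to be broken? None has to break outright, though C7-N4 and C3-C9 both have to change. Start on the left with the nitrile sulfide. C7 carries a methyl group and is triply bonded to N4, N4 carries a formal plus charge, and S6, bonded to N4, carries a formal minus charge. C7 and S6 are the two ends of that three-atom unit. Now take the second partner, an alkyne. C3-C9 is its triple bond, C3 bears an ethyl group, and C9 bears a methyl ester group.

So which end meets which? Walk round the ring of the product as drawn: C3, C7, N4, S6, C9, and back to C3. How many atoms is that? Five, so you have a five-membered ring with nitrogen and sulfur as neighbours. C7 has met C3, the carbon with the ethyl group, and S6 has met C9, the carbon with the ester group. You can now place each substituent: the ester group stands on the ring carbon next to sulfur, the methyl group on the ring carbon next to nitrogen, and the ethyl group on the carbon between them. Does anything leave? Nothing does: every atom on the left reappears on the right. How high is the barrier for this step?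

Each number in a solvent rests on single points at the gas-phase geometries, in electronic energy at B3LYP-D3(BJ)/def2-SVP, and is set against the gas phase; the barrier is counted from the complex of the two partners; up to 0.5 kcal/mol counts as about the same. For this step the calculation finds a barrier of 15.1 kcal/mol in the gas phase. In the conductor-like model acetonitrile raises the barrier by 0.8 kcal/mol and toluene raises it by 0.4 kcal/mol: the second counts as about the same as in the gas phase. In SMD acetonitrile raises the barrier by 1.2 kcal/mol and toluene raises it by 1.1 kcal/mol. Between the conductor-like model and SMD the barrier differs most for toluene: by 0.7 kcal/mol, SMD's being the higher. Charges are IAO charges. The labelled atoms are C7, N4 and S6 of the nitrile sulfide and C3 and C9 of the alkyne; at them C7-C3 and S6-C9 form, while C7-N4 and C3-C9, triple bonds as drawn on the left, become ring bonds of the product. Signs aside, the labelled atoms bear about as much charge at the transition state as at the reactant end of the path. Take 100 steps computed alike whose labelled atoms bear about as much charge, signs aside, at the transition state: acetonitrile in the conductor-like model lowers the barrier in 48 of them, leaves it about the same in 35 and raises it in 17; this step is among the 17 with the higher barrier; in SMD acetonitrile raises this step's barrier.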